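`C/[N:4]=[CH:1]/[O:3][C:7](=O)c1ccncc1`

What does this step do to its reacting atoms? In the reactant a methyl group sits on N4 and a hydrogen on C1, and O3 links C1 to C7, a carbonyl carbon that carries a six-membered pyridine ring through the ring carbon opposite the ring nitrogen. The step as drawn is `C/[N:4]=[CH:1]/[O:3][C:7](=O)c1ccncc1>>C[N:4]([CH:1]=[O:3])[C:7](=O)c1ccncc1`. The step drawn here, read from left to right, is a Mumm rearrangement.

The reactant is an isoimide. N4 and C1 share a double bond, C1 and O3 a single bond, and O3 is also bonded to C7, which bears its own carbonyl oxygen as well. N4 has two neighbours on this side, the methyl carbon and C1. The product is an imide, and there N4 has three neighbours: the methyl carbon, C1 and C7. C1 is a formyl carbon in the product, with its hydrogen and with O3 as its carbonyl oxygen. C7 is the carbonyl carbon of the amide group on the pyridine ring. On the product side N4-C7 is the new bond, and O3-C7 is lost, which leaves C1 as the one neighbour of O3. C1-N4 drops to a single bond, and C1-O3 rises to a double bond.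

A reaction energy is the difference between the reactant and the product, each at its lowest located minimum; both levels are run on one set of geometries, from B3LYP-D3(BJ)/def2-SVP; the energies are electronic, in the gas phase. At B3LYP/def2-SVP this step's reaction energy is -17.0 kcal/mol; at B3LYP-D3(BJ)/def2-SVP it is -19.5 kcal/mol: the reaction energy shifts by -2.5 kcal/mol. Over 147 counted steps of this class, the median shift is -2.5 kcal/mol, with eight of ten between -3.3 kcal/mol and -1.1 kcal/mol; this step is among those counted and lies inside that span. For a further step of this class, the estimate of the reaction energy at B3LYP-D3(BJ)/def2-SVP is the value at B3LYP/def2-SVP less 2.5 kcal/mol, allowing 1.4 kcal/mol, as far as that span reaches from the median; that margin is on the change of level alone. On this step -17.0 kcal/mol less 2.5 kcal/mol gives -19.5 kcal/mol, which is the value computed at B3LYP-D3(BJ)/def2-SVP to the tenth.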